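Bonds to make and break in `C[C@@:5]12[C@H](C(=O)C(F)(F)F)C[C@@H:4]([N:2]=[N:8]1)[N:6]=[N:7]2>>C[C:5]1=[N:8][N:2]=[CH:4]C[C@H]1C(=O)C(F)(F)F.[N:6]#[N:7]`: C5-N7 and N6-C4 break, and every other change is a change of order between atoms already bonded. The step drawn here, read from left to right, is a retro-Diels-Alder loss of dinitrogen from the bicyclic adduct of an azine and an alkene. The reactant `C[C@:5]12[N:8]=[N:2][C@H:4](C[C@H]1C(=O)C(F)(F)F)[N:6]=[N:7]2` is a bicycle with C5 and C4 as bridgeheads, joined by three bridges of two atoms each. One bridge is N8 and N2, linked by a double bond. The second is N7 and N6, also linked by a double bond. The third is a pair of carbons, a methine carbon on C5 and a methylene carbon on C4. Any two bridges make a six-membered ring with the bridgeheads, which gives three such rings in the drawing. C5 is a quaternary carbon: it carries a methyl group and is bonded to N7, N8 and the methine carbon. C4 carries one hydrogen and is bonded to N2, N6 and the methylene carbon. The methine carbon bears a trifluoroacetyl group, a ketone with a trifluoromethyl group on its carbonyl carbon. Cutting C5-N7 and N6-C4 removes the whole N6 and N7 bridge as `[N:6]#[N:7]`, in which N7-N6 is a triple bond. What remains is `C[C:5]1=[N:8][N:2]=[CH:4]C[C@H]1C(=O)C(F)(F)F`, one six-membered ring of C5, N8, N2, C4 and the two bridge carbons. In that ring C5-N8 and C4-N2 each rise to a double bond, and N2-N8 drops to a single bond. C5 now bears the methyl group on a doubly bonded ring carbon, and C4 bears one hydrogen. Both barriers are electronic energies in the gas phase, counted from the reactant at its lowest located minimum, on geometries from B3LYP-D3(BJ)/def2-SVP. At M06-2X/def2-TZVP this step's barrier is 11.1 kcal/mol, at ωB97M-V/def2-TZVP 12.5 kcal/mol: a move by +1.4 kcal/mol. In its class, 376 steps computed alike, the same change comes to +1.3 kcal/mol in the median and to between +1.2 kcal/mol and +1.5 kcal/mol in eight of ten: this step lies inside that span. For a next step computed alike expect the barrier at ωB97M-V/def2-TZVP within 0.2 kcal/mol of its barrier at M06-2X/def2-TZVP plus the class's median: of the steps counted, eight of ten or more bear that out. Taken as it is, this step's barrier at M06-2X/def2-TZVP misses the one at ωB97M-V/def2-TZVP by 1.4 kcal/mol; once the median is added the distance is 0.1 kcal/mol (the sum: 12.4 kcal/mol): within the allowance. This step is itself among the 376 steps counted.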